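In `C[Si](C)(C)O[C:5]1=[CH:8][CH2:4][O:7][C:3](=O)[CH2:2]1>>C[Si](C)(C)O[C:5]([CH:8]=[CH2:4])=[CH2:2].O=[C:3]=[O:7]` two bonds have to break, C2-C3 and C4-O7, and no new pair of atoms is joined. The other changes are changes of order. C2-C5 rises to a double bond, and C8-C4 rises to a double bond. C5-C8 drops to a single bond, and O7-C3 rises to a double bond. The reactant `C[Si](C)(C)O[C:5]1=[CH:8][CH2:4][O:7][C:3](=O)[CH2:2]1` is a six-membered ring with one oxygen atom in it. The four carbons C2, C5, C8 and C4 stay joined as a chain, with the trimethylsilyloxy group on C5, while C3 and O7 leave with the carbonyl oxygen.

The step drawn here, read from left to right, is a retro-hetero-Diels-Alder loss of carbon dioxide from a 3,6-dihydro-2-pyranone to a diene.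

How high is the saddle point that separates these structures? From which starting point is that height read? And what does the number owe to the level of theory used for the energy? One saddle point can carry several numbers, each correct for its own kind of energy, zero and level, so the convention has to be named at the outset. For what comes now, barriers are counted from the reactant at its lowest located minimum; unless something else is named they are given in electronic energy, in the gas phase, at ωB97M-V/def2-TZVP//B3LYP-D3(BJ)/def2-SVP. For the loss of carbon dioxide, the calculation finds a 33.3 kcal/mol barrier in electronic energy above the reactant at its lowest located minimum at ωB97M-V/def2-TZVP//B3LYP-D3(BJ)/def2-SVP in the gas phase.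

The step begins from one molecule, so there is no pair of partners to consider. The path does, however, have a minimum of its own at the reactant end, and that minimum is a second starting point. Here the calculation reports a 33.8 kcal/mol barrier in electronic energy above the minimum at the reactant end of the path at ωB97M-V/def2-TZVP//B3LYP-D3(BJ)/def2-SVP in the gas phase.

The geometries can also stay as they are while the energy is evaluated anew. The barrier in electronic energy above the reactant at its lowest located minimum in the gas phase, always with the saddle point and the minima on both sides as optimised at B3LYP-D3(BJ)/def2-SVP, comes to 28.0 kcal/mol at B3LYP-D3(BJ)/def2-SVP, 26.1 kcal/mol at B3LYP-D3(BJ)/def2-TZVP, 33.7 kcal/mol at M06-2X/6-311+G(d,p), 34.5 kcal/mol at ωB97X-D/def2-SVP and 33.3 kcal/mol at ωB97M-V/def2-TZVP. Each of these values can then be set against the value from the level at which the geometries were optimised. Beginning with the first comparison, set against B3LYP-D3(BJ)/def2-SVP, B3LYP-D3(BJ)/def2-TZVP//B3LYP-D3(BJ)/def2-SVP lowers the barrier, counted from the reactant at its lowest located minimum, by 1.9 kcal/mol, both in electronic energy in the gas phase. Next in the series, set against B3LYP-D3(BJ)/def2-SVP, M06-2X/6-311+G(d,p)//B3LYP-D3(BJ)/def2-SVP raises the barrier, counted from the reactant at its lowest located minimum, by 5.7 kcal/mol, both in electronic energy in the gas phase. In the last comparison, set against B3LYP-D3(BJ)/def2-SVP, ωB97X-D/def2-SVP//B3LYP-D3(BJ)/def2-SVP raises the barrier, counted from the reactant at its lowest located minimum, by 6.5 kcal/mol, both in electronic energy in the gas phase.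

The path ends at the diene `C=CC(=C)O[Si](C)(C)C` beside `O=C=O`. For this end of the step the calculation arrives at a reaction energy of 0.3 kcal/mol in electronic energy between the minima at the two ends of the path at ωB97M-V/def2-TZVP//B3LYP-D3(BJ)/def2-SVP in the gas phase. Beside it stands a reaction energy of -0.6 kcal/mol in electronic energy between the minima at the two ends of the path at B3LYP-D3(BJ)/def2-SVP in the gas phase.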